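Take the reaction as drawn, and read off with me which groups sit on the named atoms: `C[C:3](C)=[O+:6][O-:2].N#Cc1ccc(C[NH2:7])cc1>>C[C:3](C)([O:6][OH:2])[NH:7]Cc1ccc(C#N)cc1`. The step drawn here, read from left to right, is an addition of an N-H bond across a carbonyl oxide.

What do you find at C3? Two methyl groups and a double bond to O6. O6 carries a formal positive charge and has a single bond to O2, and O2 is the end of the chain, with a formal negative charge. And the other molecule? It is an amine. N7 bears two hydrogens, one of them H7, and a methylene group. That methylene group stands on a benzene ring, and the ring carries a cyano group in the para position to it.

Now turn to the right-hand side. What do you see there? A single molecule, built from both molecules on the left, with no formal charges anywhere. C3 has four single bonds: two to the methyl carbons, one to O6 and one to N7. N7 bears one hydrogen, the methylene group and C3. O6 links C3 to O2, and O2 bears the former H7, which makes a hydroperoxide group at C3.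

Which bonds are new? C3-N7 forms, and this is the bond that joins the two molecules. O2-H7 forms too. Which bond is gone? N7-H7 breaks, as H7 passes from N7 to O2. What happens to the double bond at C3? C3-O6 drops to a single bond.

One set of geometries, optimised at B3LYP-D3(BJ)/def2-SVP, serves both levels; all energies are electronic energies in the gas phase; by reaction energy is meant the difference between the separate, relaxed molecules of the two sides. For this step the calculation gives a reaction energy of -43.7 kcal/mol at B3LYP-D3(BJ)/def2-SVP and of -36.6 kcal/mol at B3LYP-D3(BJ)/def2-TZVP; the shift is +7.1 kcal/mol. Among the 41 steps counted for this class, the same change of level shifts the reaction energy by +8.1 kcal/mol in the median, by +7.1 kcal/mol to +9.2 kcal/mol in eight of ten; this step is among those counted and lies at the lower end of that span. For a further step in this class, the reaction energy at B3LYP-D3(BJ)/def2-TZVP is estimated as the one at B3LYP-D3(BJ)/def2-SVP plus 8.1 kcal/mol, with a margin of 1.1 kcal/mol, as far as that span reaches from the median; what the margin covers is the shift's spread among the counted steps, not the error of either level. Worked on this step, -43.7 kcal/mol plus 8.1 kcal/mol makes -35.6 kcal/mol; at B3LYP-D3(BJ)/def2-TZVP the calculation gives -36.6 kcal/mol, 1.0 kcal/mol away, inside the margin; if the 8.1 kcal/mol is left out, the gap comes to 7.1 kcal/mol. This step's reaction energy is better taken from ωB97M-V/def2-TZVP, which on the same geometries gives -44.3 kcal/mol.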